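Notes to self on a pair of ring contractions. Start from the drawings. The methyl member is `C[c:9]1[n:3][c:7](O)[nH:2][cH:8]1>>[H]/[N:2]=[CH:8]/[C@@:9]1(C)[N:3]=[C:7]1O`, the hydrogen member is `O[c:7]1[n:3][cH:9][cH:8][nH:2]1>>[H]/[N:2]=[CH:8]/[C@H:9]1[N:3]=[C:7]1O`. Each reactant is a five-membered ring with two nitrogens, a hydroxyl group on C7 and a hydrogen on N2. In both members C7-C9 forms and C7-N2 breaks. The product is a three-membered ring of C9, N3 and C7, with C8 and N2 left outside as an imine arm. The reacting atoms make a ring of four at the transition state. The one change sits on C9, an atom that gets a new bond: methyl in `C[c:9]1[cH:8][nH:2][c:7](O)[n:3]1`, hydrogen in `O[c:7]1[n:3][cH:9][cH:8][nH:2]1`. C9 goes from three neighbours to four.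

What would one guess from the structures alone? The forecaster reasoned that the cost of opening the ring and closing a small one should be common to both members. It reasoned that C9 would become electron-deficient or radical-like on the way up, and that a methyl group should stabilise such a centre by donating electron density. The forecaster thought that the extra group on a fully substituted small-ring carbon might push the other way. It expected the electronic help to outweigh that, and the methyl member should then have the easier climb.

Convention for the energies: barriers are counted from the minimum at the reactant end of the path; unless something else is named they are given in electronic energy, in the gas phase, at ωB97M-V/def2-TZVP//B3LYP-D3(BJ)/def2-SVP. For the effect of the change, the calculation finds that the barrier in electronic energy above the minimum at the reactant end of the path at ωB97M-V/def2-TZVP//B3LYP-D3(BJ)/def2-SVP in the gas phase of the methyl member and that of the hydrogen member lie 0.7 kcal/mol apart, which counts as about the same.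

Now the transition states, bond by bond. The group stands on C9. The bond that C9 makes is where I begin, and the calculation finds that C7-C9 at the transition state of the hydrogen member, 1.78 Å, and C9-C7 at the transition state of the methyl member, 1.80 Å, are about the same. Next comes the bond that C7 gives up, where the calculation finds that C7-N2 at the transition state of the hydrogen member, 1.99 Å, is shorter than N2-C7 at the transition state of the methyl member, 2.03 Å.

For how far the bonds have come, the bond orders are of Wiberg's kind, in the IAO basis, at B3LYP-D3(BJ)/def2-SVP. Within each member: at the transition state of the methyl member, N2-C7 is further along than C9-C7, and at the transition state of the hydrogen member, C7-C9 is less advanced than C7-N2. Averaged over the two bonds, the mean share of their change in bond order that the two forming and breaking bonds have made at the transition state of the hydrogen member, 58%, and that at the transition state of the methyl member, 59%, are about the same. On how evenly they change, the synchronicity at the transition state of the hydrogen member, 0.81, and that at the transition state of the methyl member, 0.78, are about the same. As for the place on the path, the transition state is central in both members.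

Where does the step end? The calculation says that the reaction energy in electronic energy between the minima at the two ends of the path at ωB97M-V/def2-TZVP//B3LYP-D3(BJ)/def2-SVP in the gas phase for the hydrogen member, 57.8 kcal/mol, and that for the methyl member, 58.3 kcal/mol, are about the same.

Check at the level of the geometries as well. There the calculation gives a barrier for the methyl member of 104.9 kcal/mol in electronic energy above the minimum at the reactant end of the path at B3LYP-D3(BJ)/def2-SVP in the gas phase. For the other one it gives a barrier for the hydrogen member of 104.8 kcal/mol in electronic energy above the minimum at the reactant end of the path at B3LYP-D3(BJ)/def2-SVP in the gas phase.

On the two barriers: the blind forecast that the methyl member would have the lower barrier does not hold: the barrier in electronic energy above the minimum at the reactant end of the path at ωB97M-V/def2-TZVP//B3LYP-D3(BJ)/def2-SVP in the gas phase for the hydrogen member, 103.6 kcal/mol, and that for the methyl member, 104.3 kcal/mol, are about the same.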